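In `C/[CH:5]=[CH:3]/[CH2:2][CH2:7]/[CH:4]=[CH:1]/Oc1ccccc1` a phenoxy group sits on C1 and a methyl group on C5. C1 is double-bonded to C4 and C5 to C3, and C2 and C7 link the two alkenes. The whole change is drawn as `C/[CH:5]=[CH:3]/[CH2:2][CH2:7]/[CH:4]=[CH:1]/Oc1ccccc1>>C[C@H:5]([CH:3]=[CH2:2])[C@H:1](Oc1ccccc1)[CH:4]=[CH2:7]`. C5-C1 forms and C2-C7 breaks in the same step, while C5-C3 and C4-C1 drop to single bonds and C3-C2 and C7-C4 rise to double bonds. The step drawn here, read from left to right, is a Cope rearrangement. At the transition state the reacting atoms form a ring of six atoms in a chair.

What should the two groups do? The forecaster reasoned that the oxygen on C1 should bring the barrier below that of the same chain without substituents. The methyl group on C5 was expected to do little. For the end of the step, the forecaster reasoned that terminal alkenes would cost energy against internal ones. The forecaster thought that the loss of the enol ether stabilization would cost energy as well. The forward direction was thus expected to be uphill.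

How high is the climb? The level is ωB97M-V/def2-TZVP//B3LYP-D3(BJ)/def2-SVP in the gas phase, the energies are given in electronic energy and a barrier is counted from the reactant at its lowest located minimum, unless something else is named. The climb to the saddle point comes out as a 40.1 kcal/mol barrier at ωB97M-V/def2-TZVP//B3LYP-D3(BJ)/def2-SVP in the gas phase, in electronic energy, above the reactant at its lowest located minimum. The blind forecast of 31.0 kcal/mol for the barrier in electronic energy above the reactant at its lowest located minimum at ωB97M-V/def2-TZVP//B3LYP-D3(BJ)/def2-SVP in the gas phase proved 9.1 kcal/mol too low.

What becomes of the barrier in other kinds of energy? With zero-point energy the step shows a 38.8 kcal/mol barrier at ωB97M-V/def2-TZVP//B3LYP-D3(BJ)/def2-SVP in the gas phase, in electronic energy with zero-point energy, above the reactant at its lowest located minimum. Enthalpy brings a 38.3 kcal/mol barrier at ωB97M-V/def2-TZVP//B3LYP-D3(BJ)/def2-SVP in the gas phase, in enthalpy, above the reactant at its lowest located minimum. Harmonic free energy brings a 40.1 kcal/mol barrier at ωB97M-V/def2-TZVP//B3LYP-D3(BJ)/def2-SVP in the gas phase, in free energy (harmonic, 1 atm), above the reactant at its lowest located minimum. Going from electronic energy to free energy (harmonic, 1 atm) at B3LYP-D3(BJ)/def2-SVP in the gas phase moves the barrier, counted from the reactant at its lowest located minimum, by 0.0 kcal/mol: the two values count as about the same. The treatment of low modes after Grimme gives each vibration an entropy between that of a harmonic oscillator and that of a free rotor, closer to the rotor the softer the vibration, while zero-point energy and enthalpy stay harmonic. That treatment yields a 39.8 kcal/mol barrier at ωB97M-V/def2-TZVP//B3LYP-D3(BJ)/def2-SVP in the gas phase, in free energy (low modes after Grimme, 1 atm), above the reactant at its lowest located minimum. Changing the standard state brings a 40.1 kcal/mol barrier at ωB97M-V/def2-TZVP//B3LYP-D3(BJ)/def2-SVP in the gas phase, in free energy (harmonic, 1 M), above the reactant at its lowest located minimum in the harmonic treatment and a 39.8 kcal/mol barrier at ωB97M-V/def2-TZVP//B3LYP-D3(BJ)/def2-SVP in the gas phase, in free energy (low modes after Grimme, 1 M), above the reactant at its lowest located minimum in the treatment of low modes.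

From where is the climb counted? So far the count has started at the reactant at its lowest located minimum. The minimum at the reactant end of the path is a starting point of its own, and in electronic energy the calculation has a 39.4 kcal/mol barrier at ωB97M-V/def2-TZVP//B3LYP-D3(BJ)/def2-SVP in the gas phase, in electronic energy, above the minimum at the reactant end of the path from there.

Where does the step lead? The path closes on a reaction energy of 2.3 kcal/mol at ωB97M-V/def2-TZVP//B3LYP-D3(BJ)/def2-SVP in the gas phase, in electronic energy, between the minima at the two ends of the path. The calculation also has a reaction energy of 3.9 kcal/mol at B3LYP-D3(BJ)/def2-SVP in the gas phase, in electronic energy, between the minima at the two ends of the path. The step shows a reaction energy of 1.9 kcal/mol at ωB97M-V/def2-TZVP//B3LYP-D3(BJ)/def2-SVP in the gas phase, in electronic energy, between the reactant and the product, each at its lowest located minimum. The blind forecast of 5.0 kcal/mol for the reaction energy in electronic energy between the reactant and the product, each at its lowest located minimum at ωB97M-V/def2-TZVP//B3LYP-D3(BJ)/def2-SVP in the gas phase proved 3.1 kcal/mol too high.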